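Notes for later on `FC(F)(F)[C:4]([CH:2]=[CH2:6])=[CH2:5].C/[CH:1]=[CH:8]/C=O>>C[C@@H:1]1[CH2:5][C:4](C(F)(F)F)=[CH:2][CH2:6][C@H:8]1C=O`.

At first sight the forecaster reasoned that the aldehyde group would polarize the C8-C1 double bond and make C1 the more electron-deficient end. The step drawn here, read from left to right, is a Diels-Alder reaction. Partner A is `[CH2:6]=[CH:2][C:4](=[CH2:5])C(F)(F)F`, which bears C2, C4, C5 and C6, and partner B is `C/[CH:1]=[CH:8]/C=O`, which bears C1 and C8. Reading the drawing: C6, C2, C4 and C5 form a chain of four carbons, and C4 carries the trifluoromethyl group. C1 carries a methyl group and C8 the aldehyde group. Two bonds form, C6-C8 and C5-C1, so a six-membered ring closes, and C2-C4 rises to a double bond.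

The forecaster reasoned that the trifluoromethyl group would drain electron density from partner A. That should leave partner A a poor donor and weaken the orbital interaction between the two molecules. The methyl group on C1 should also get in the way at the very carbon most open to attack. The cost of bringing two molecules together should add to the barrier, and the forecaster reasoned from all of this to one figure for the free-energy climb.

The same considerations were thought to shape the two forming bonds. The forecaster expected C5-C1 to be the shorter and C6-C8 the longer. The polarization should favour bonding at C1 somewhat sooner. The forecaster judged that the methyl group and the drain from the trifluoromethyl group would damp that difference, so that the two lengths should differ only modestly. Both distances should lie roughly midway between the nonbonded and the bonded separation. The forecaster concluded that the transition state would be central.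

Now to the calculation, energies to begin with. What follows is free energy (low modes after Grimme, 1 atm) at ωB97M-V/def2-TZVP on geometries from B3LYP-D3(BJ)/def2-SVP in the gas phase, with each barrier counted from the separated molecules, wherever nothing else is named. The saddle point can be pulled apart into the two distorted partners and their contact. In electronic energy, the 19.2 kcal/mol of electronic energy to distort partner A, the 12.3 kcal/mol of electronic energy to distort partner B and the electronic interaction energy of -20.9 kcal/mol between them add up to the barrier of 10.6 kcal/mol in electronic energy above the separated molecules at B3LYP-D3(BJ)/def2-SVP in the gas phase. The electronic distortion energy of partner A at B3LYP-D3(BJ)/def2-SVP in the gas phase, 19.2 kcal/mol, is larger than that of partner B, 12.3 kcal/mol.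

The frontier orbitals come next, each partner on its own and then each filled orbital against the other partner's empty one. Partner A has the HOMO of partner A at -7.2 eV at B3LYP-D3(BJ)/def2-SVP and the LUMO of partner A at -1.6 eV at B3LYP-D3(BJ)/def2-SVP. Partner B has the HOMO of partner B at -6.9 eV at B3LYP-D3(BJ)/def2-SVP and the LUMO of partner B at -1.8 eV at B3LYP-D3(BJ)/def2-SVP. The gap from the HOMO of partner A to the LUMO of partner B at B3LYP-D3(BJ)/def2-SVP, 5.4 eV, and the gap from the HOMO of partner B to the LUMO of partner A at B3LYP-D3(BJ)/def2-SVP, 5.4 eV, are about the same.

Does a continuum medium move the electronic climb? The barrier, counted from the separated molecules, moves by 0.5 kcal/mol on the way from the gas phase into the SMD (solvation model based on density) continuum model of acetonitrile, at B3LYP-D3(BJ)/def2-SVP, in electronic energy: the two values count as about the same.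

Now the free-energy climb, from one functional to the next. Level after level on the same structures (the saddle point and the minima on both sides, from B3LYP-D3(BJ)/def2-SVP), the barrier in free energy (low modes after Grimme, 1 atm) above the separated molecules in the gas phase reads 26.5 kcal/mol at B3LYP-D3(BJ)/def2-SVP, 24.8 kcal/mol at PBE0-D3(BJ)/def2-SVP, 33.3 kcal/mol at ωB97X-D/6-311+G(d,p), 34.9 kcal/mol at ωB97X-D/def2-TZVP and 33.7 kcal/mol at ωB97M-V/def2-TZVP. The blind forecast of 33.0 kcal/mol for the barrier in free energy (low modes after Grimme, 1 atm) above the separated molecules at ωB97M-V/def2-TZVP//B3LYP-D3(BJ)/def2-SVP in the gas phase was 0.7 kcal/mol too low, which counts as a hit.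

Past the saddle point lies the product side, with a -25.9 kcal/mol reaction energy at ωB97M-V/def2-TZVP//B3LYP-D3(BJ)/def2-SVP in the gas phase, in free energy (low modes after Grimme, 1 atm), between the separate, relaxed molecules of the two sides.

Then the geometry. The reacting atoms form a ring of six atoms, in the endo form and s-cis at the carbonyl group on C8. The saddle point has a single imaginary frequency of 423i cm-1. The optimised structure has C5-C1 at 2.06 Å at the transition state. The forecast of 2.20 Å for C5-C1 was 0.14 Å too long, which counts as a hit. The second forming bond stands in the same structure, with C6-C8 at 2.53 Å. The forecast of 2.30 Å for C6-C8 was 0.23 Å too short. For scale, the finished ring has C5-C1 at 1.54 Å at the product end of the path and C6-C8 at 1.56 Å.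

The imaginary mode stretches both forming bonds. C5-C1 makes up 73% of the stretching of the two forming bonds in the imaginary mode, while C6-C8 makes up 27% of the stretching of the two forming bonds in the imaginary mode.

The bond orders are of Wiberg's kind, in the IAO basis and the charges are IAO charges, at B3LYP-D3(BJ)/def2-SVP. The saddle point carries C5-C1 with a bond order of 0.46 at the transition state and C6-C8 with a bond order of 0.23. As drawn, C6-C2, C4-C5 and C8-C1 drop to single bonds. Around the chain of partner A the calculation has C2-C4 with a bond order of 1.33, C6-C2 with a bond order of 1.57 and C4-C5 with a bond order of 1.41. Partner B contributes C8-C1 with a bond order of 1.41. Between the partners, partner A has given up 0.06 e of charge at the transition state, and partner B has taken up 0.06 e of charge at the transition state.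

Along the path C5-C1 changes before C6-C8. C5-C1 has made 46% of its change in bond order at the transition state, and C6-C8 has made 24% of its change in bond order. On average the two forming bonds stand at 35% of their change in bond order, with a synchronicity of 0.68 at the transition state. As for the position of the saddle point along the path, the blind forecast that the transition state would be central does not hold: the saddle point is early.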